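The reaction `C[c:1]1nc[cH:8][n:3][n:2]1.CS[C:4]#[CH:6]>>CS[c:4]1[c:1](C)nc[cH:8][cH:6]1.[N:3]#[N:2]` requires two bonds to be made, C1-C4 and C8-C6, and two to be broken, C1-N2 and N3-C8. As drawn, from left to right, this step is a Diels-Alder reaction of a triazine or pyridazine with an alkyne in which dinitrogen leaves in the same kinetic step. From the saddle point the path followed at this level leads down to the aromatic ring and dinitrogen and passes the bicyclic adduct's geometry without stopping at a minimum. The left side holds two molecules. One is a methyl-substituted triazine, a six-membered ring of three nitrogen atoms and three carbon atoms. In this ring N2 and N3 are directly bonded to each other, with C1 attached to N2 and C8 attached to N3. C1 carries the methyl group and also has an unlabelled ring nitrogen as a neighbour, while C8 carries a hydrogen. The other molecule is a terminal alkyne with a triple bond between C4 and C6. C4 carries a methylthio group, bonded through its sulfur, and C6 carries a hydrogen. The right side also holds two molecules. One is a pyridine, a six-membered ring of one nitrogen atom and five carbon atoms. Its ring runs C1, C4, C6, C8, then an unlabelled carbon and the unlabelled nitrogen, which is bonded to C1. The other is dinitrogen, with N2 and N3 joined by a triple bond. The energies are electronic, in the gas phase; by reaction energy is meant the difference between the separate, relaxed molecules of the two sides; both levels are run on one set of geometries, from B3LYP-D3(BJ)/def2-SVP. The reaction energy of this step is -99.3 kcal/mol at M06-2X/def2-TZVP, -99.9 kcal/mol at ωB97M-V/def2-TZVP: the reaction energy shifts by -0.6 kcal/mol. Over 156 counted steps of this class, the same change of level shifts the reaction energy by -1.3 kcal/mol in the median, by -2.0 kcal/mol to -0.8 kcal/mol in eight of ten; this step is among those counted and lies over that span. For a further step of this class, take 1.3 kcal/mol off its reaction energy at M06-2X/def2-TZVP to estimate the one at ωB97M-V/def2-TZVP, with a margin of 0.7 kcal/mol (how far that span reaches from its median); what the margin covers is the shift's spread among the counted steps, not the error of either level. On this step: -99.3 kcal/mol less 1.3 kcal/mol gives -100.6 kcal/mol; the value computed at ωB97M-V/def2-TZVP is -99.9 kcal/mol; the difference, 0.7 kcal/mol, is inside the margin; since the margin is the span's longer side, a step beyond the end nearer the median can still lie inside it.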